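`N#C[C:5]1([NH2:9])C[N:4]1O.[CH2:3]=[CH2:7]`

Question: how does ethene add with opening of the ring bond N4-C5 of the aminoaziridine `N#CC1(N)CN1O`, where along the path does the transition state lie, and in what sequence do the bonds change?

Start with the drawn structures. The ring of `N#C[C:5]1([NH2:9])C[N:4]1O` has three atoms: N4, C5 and an unlabelled methylene carbon. N4 bears a hydroxyl group. C5 bears two groups outside the ring, a cyano group and the amino nitrogen N9, and N9 holds the hydrogen H9. The partner `[CH2:3]=[CH2:7]` is ethene, with nothing but hydrogen on C3 and C7. In the product `[H]/[N:9]=[C:5](/C#N)C[N:4](O)[CH2:7][CH3:3]` the small ring is gone. The bond N4-C5 breaks and the bond N9-H9 breaks. The bond C7-N4 forms and the bond C3-H9 forms. C5-N9 rises to a double bond, and C7-C3 drops to a single bond. The reacting atoms form a ring of six atoms at the transition state.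

What would one expect from these structures alone? The forecaster reasoned that the amino group and the cyano group on C5 should make N4-C5 ready to stretch, with a push from the lone pair of N9. It thought that the hydroxyl group would keep N4 able to reach for C7. The forecaster judged ethene a poor partner, so the saddle point should come only once the ring bond had opened. It reasoned that the hydrogen transfer would lag, so that C7-N4 would change before C3-H9. The forecaster pictured a ring-opening phase and then the move of the hydrogen, that is a path in two stages, and it expected a transition state in a central position. It expected the barrier to reflect the cost of forcing an unactivated alkene into the cyclic array, with ring opening giving something back.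

Now the calculation. Two conventions come before any number: energies are given in electronic energy at B3LYP-D3(BJ)/def2-SVP in the gas phase, unless something else is named, and a barrier is counted from the complex of the two partners. Also, the bond orders are of Wiberg's kind, in the IAO basis and the charges are IAO charges.

Look at the ring bond and at the two contacts to ethene where the stretch opens: 1% into the stretch of the path in which the bonds change, the electronic energy at B3LYP-D3(BJ)/def2-SVP in the gas phase stands at 6.9 kcal/mol above the complex of the two partners; C3-H9 is 2.48 Å long (bond order 0.01), C7-N4 is 2.80 Å long (0.01), N9-H9 is 1.02 Å long (0.90), N4-C5 is 1.75 Å long (0.69).

The next thing to locate is the top of the path. Here the transition state comes at 67% of the stretch of the path in which the bonds change. The climb to it amounts to a 37.1 kcal/mol barrier in electronic energy above the complex of the two partners at B3LYP-D3(BJ)/def2-SVP in the gas phase. A single-point energy on the same geometry yields a 52.5 kcal/mol barrier in electronic energy above the complex of the two partners at ωB97M-V/def2-TZVP//B3LYP-D3(BJ)/def2-SVP in the gas phase. On the height: the blind forecast of 36.0 kcal/mol for the barrier in electronic energy above the complex of the two partners at B3LYP-D3(BJ)/def2-SVP in the gas phase lies 1.1 kcal/mol under the calculated value and counts as a hit. As to where the saddle point sits, the blind forecast that the transition state would be central holds: judged by how far the bond changes have come, the transition state is central.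

Which bond moves when? For the ring bond and the new bond to nitrogen, along the path N4-C5 changes before C7-N4. For the two bonds to the migrating hydrogen, along the path N9-H9 and C3-H9 change together. Regarding the two new bonds to ethene, the blind forecast that C7-N4 would change before C3-H9 along the path has the numbers leaning against it: past the top they put C3-H9 ahead, though not by enough on every measure for a firm call.

Past the top, look at where H9 now sits and at what remains of the ring bond: 76% into the stretch of the path in which the bonds change, the electronic energy at B3LYP-D3(BJ)/def2-SVP in the gas phase stands at 26.0 kcal/mol above the complex of the two partners; C3-H9 is 1.12 Å long (bond order 0.78), C7-N4 is 2.11 Å long (0.69), N9-H9 is 1.62 Å long (0.14), N4-C5 is 2.30 Å long (0.10).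

The blind forecast that the path would run in two stages does not hold: the path runs in one stage.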